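`CC(C)(C)/[CH:6]=[CH:2]/[CH2:9][O:3][CH:5]=[CH2:1]>>CC(C)(C)[C@@H:6]([CH2:1][CH:5]=[O:3])[CH:2]=[CH2:9]`

`CS/[CH:6]=[CH:2]/[CH2:9][O:3][CH:5]=[CH2:1]>>CS[C@H:6]([CH2:1][CH:5]=[O:3])[CH:2]=[CH2:9]`

One class holds both reactions shown: taken from left to right as drawn, either one is a Claisen-type [3,3]-sigmatropic rearrangement of an allyl vinyl or allyl aryl ether, sulfide or amine.

Same in the tert-butyl member and the methylthio member: the six labelled atoms and the way they are linked on each side. Left-hand side, both members: an open-chain ether. The atoms run C1, C5, O3, C9, C2, C6. O3 carries the terminal vinyl unit C1-C5 on one side, and on its other side the methylene carbon C9, which is bonded to the alkene C2-C6. Right-hand side, both members: an open-chain aldehyde with a terminal alkene. C5 is the carbonyl carbon, C1 is the methylene carbon next to it, and C2-C9 is the new vinyl unit.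

New on the right: C1-C6. Gone from the left: O3-C9. In the drawn bond orders, C5-O3 rises to a double bond, C9-C2 rises to a double bond, C1-C5 drops to a single bond, and C2-C6 drops to a single bond.

The one changed group is tert-butyl in one member, bonded through its quaternary carbon, and methylthio in the other, bonded through sulfur. It sits on C6 on both sides, directly on an atom whose bonds change. On the left, C6 is an alkene carbon. On the right, C6 is a saturated stereocentre carrying the group, C1, C2 and one hydrogen.

At neither level is a structure relaxed again: reactants and products stand as optimised at B3LYP-D3(BJ)/def2-SVP; right-hand side less left-hand side, taken between the reactant and the product, each at its lowest located minimum: that is either member's reaction energy; lower means more negative or less positive, and a lower member is named only where the two differ by more than 1.0 kcal/mol; only the level changes; the reaction energies stay electronic and in the gas phase.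

At B3LYP/def2-SVP the tert-butyl member shows a reaction energy of -9.3 kcal/mol, the methylthio member one of -12.8 kcal/mol; the methylthio member's reaction energy is the lower of the two, by 3.5 kcal/mol.

Taken at B3LYP-D3(BJ)/def2-SVP, the reaction energy is -13.0 kcal/mol in the tert-butyl member's case and -15.5 kcal/mol in the methylthio member's: a difference of 2.5 kcal/mol, and the methylthio member lies lower.

The methylthio member's reaction energy less the tert-butyl member's equals the energy of an exchange on paper, in which the methylthio member's reaction runs forwards and the tert-butyl member's backwards.

The shifts from B3LYP/def2-SVP to B3LYP-D3(BJ)/def2-SVP are -3.7 kcal/mol (the tert-butyl member) and -2.7 kcal/mol (the methylthio member): the difference goes from -3.5 kcal/mol to -2.5 kcal/mol, a change of 1.0 kcal/mol.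

From 1,517 reactions of this class 1,479 pairs were formed and counted: 0.7 kcal/mol is the median size of a difference's change, 1.5 kcal/mol that of a reaction energy's shift; in eight pairs out of ten the change is 1.5 kcal/mol or less; of 1,088 pairs with a lower member at B3LYP/def2-SVP, that member is still the lower at B3LYP-D3(BJ)/def2-SVP in 931, the other one in 5, and the call is too close in 152; this pair was itself counted.

Looking ahead to the next pair of this class, carry the difference at B3LYP/def2-SVP over unchanged; eight times out of ten the difference at B3LYP-D3(BJ)/def2-SVP lies within 1.5 kcal/mol of that; in 931 of the 1,088 ranked pairs the lower member stays the same; single reaction energies are shifted at least twice as much, 1.5 kcal/mol against 0.7 kcal/mol in the median; what is measured is the change of level, not the error of either level.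

This pair: a change of 1.0 kcal/mol in the difference, within the 1.5 kcal/mol that covers eight pairs in ten; at B3LYP/def2-SVP as at B3LYP-D3(BJ)/def2-SVP, the lower reaction energy belongs to the methylthio member.

How often such an estimate holds was counted on some computed cases of the class; for further cases it may hold less often.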